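Start with the bonds that have to be made and broken, and name them by their atom labels as you read this step: `[CH:4]#[N+:3][NH-:5].C=CC[CH:1]=[CH2:9]>>C=CC[C@@H:1]1[NH:5][N:3]=[CH:4][CH2:9]1`. The step drawn here, read from left to right, is a 1,3-dipolar cycloaddition of a nitrile imine to an alkene.

What are the two molecules? On the left you have the nitrile imine, a chain of three heavy atoms. C4 carries one hydrogen and is triply bonded to N3, and N3 is singly bonded to N5, which also carries one hydrogen. The formal charges are drawn as plus on N3 and minus on N5. Beside it stands a chain of five carbons with a double bond at each end. Which of those double bonds reacts? The labels tell you: C1-C9. C9 is the end of the chain and carries two hydrogens. C1 carries one hydrogen and the allyl group, the remaining three carbons of the chain, whose own double bond is drawn unchanged on both sides.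

Which bonds are made? Two of them. C4-C9 forms between the carbon end of the nitrile imine and the methylene end of the alkene. N5-C1 forms between the nitrogen end of the nitrile imine and the alkene carbon that carries the allyl group. Is any bond lost altogether? The drawing shows none. C4-N3 drops from a triple to a double bond, and C9-C1 drops to a single bond. At the saddle point, the reacting atoms C1, C9, C4, N3 and N5 form a ring of five atoms.

The product is a neutral five-membered ring with its two nitrogens adjacent, and C1, now a stereocentre as drawn, bears the allyl group and one hydrogen.

Electronic energies in the gas phase, barriers from the separated molecules; both levels on geometries from B3LYP-D3(BJ)/def2-SVP. At B3LYP/def2-SVP this step's barrier is 10.2 kcal/mol, at B3LYP-D3(BJ)/def2-SVP 4.8 kcal/mol: a move by -5.4 kcal/mol. In its class, 173 steps computed alike, the same change comes to -6.6 kcal/mol in the median and to between -7.9 kcal/mol and -5.7 kcal/mol in eight of ten: this step lies over the upper end of that span. The barrier at B3LYP/def2-SVP with the class's median added came within 1.3 kcal/mol of the barrier at B3LYP-D3(BJ)/def2-SVP in eight of ten or more of these steps: allow for as much on a next step of the class. Held against this step: the sum, 3.6 kcal/mol, lies 1.2 kcal/mol from the barrier at B3LYP-D3(BJ)/def2-SVP, 4.8 kcal/mol: inside the allowance.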